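The question is how high the barrier is for the step `C/[N+:3]([CH2-:6])=[CH:8]\C.C/[CH:7]=[CH:5]\CC#N>>C[N:3]1[CH2:6][C@@H:5](CC#N)[C@@H:7](C)[C@H:8]1C`, how long the forming bonds are at the transition state, and where on the path that transition state stands.

The forecaster could see the structures, the bonds that change, the level and the medium; it could see no number of the calculation. The step drawn here, read from left to right, is a 1,3-dipolar cycloaddition of an azomethine ylide to an alkene. Partner A is `[CH2-:6]/[N+:3](C)=[CH:8]/C`, which bears N3, C6 and C8, and partner B is `C/[CH:7]=[CH:5]\CC#N`, which bears C5 and C7.

The drawn structures give the following starting point. In partner A, N3 carries the formal positive charge and a methyl group. C6, a bare methylene end, carries the formal negative charge. N3 is double-bonded to C8, and C8 bears a methyl group. In partner B, C7 and C5 are joined by a double bond. C7 bears a methyl group, and C5 bears a cyanomethyl group. Two bonds form: C8-C7 forms and C6-C5 forms. C8-N3 drops to a single bond, and C7-C5 drops to a single bond. The product ring holds N3, C6, C5, C7 and C8, five atoms in all.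

The forecaster reasoned that a cyano group one carbon removed from the double bond offered no real conjugative activation. It thought that this group would exert only a mild inductive pull. The alkene should then behave as essentially unactivated, and its barrier should be noticeably higher than that of an electron-poor dipolarophile. The cis arrangement on the alkene should push the barrier up further. The cost of bringing two molecules together should add its own large penalty to the free energy.

The forecaster expected the two forming bonds to be unequal. It reasoned that C6 should hold most of the negative charge. The forecaster expected C6-C5 to be the more advanced bond because it joined that unsubstituted end to the carbon with the weakly withdrawing cyanomethyl group. The forecaster expected C8-C7 to lag behind because that bond joined two methyl-bearing carbons. The forecaster concluded that the transition state should be central along the path.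

Now the height of the barrier. What follows is free energy (harmonic, 1 M) at M06-2X/def2-TZVP on geometries from B3LYP-D3(BJ)/def2-SVP in the gas phase, with each barrier counted from the separated molecules, wherever nothing else is named. In the calculation, crossing the transition state takes a barrier of 10.3 kcal/mol at M06-2X/def2-TZVP//B3LYP-D3(BJ)/def2-SVP in the gas phase, in free energy (harmonic, 1 M), above the separated molecules. The blind forecast of 28.0 kcal/mol for the barrier in free energy (harmonic, 1 M) above the separated molecules at M06-2X/def2-TZVP//B3LYP-D3(BJ)/def2-SVP in the gas phase proved 17.7 kcal/mol too high. The whole step comes to a reaction energy of -54.1 kcal/mol at M06-2X/def2-TZVP//B3LYP-D3(BJ)/def2-SVP in the gas phase, in free energy (harmonic, 1 M), between the separate, relaxed molecules of the two sides. The computed saddle point has a single imaginary frequency of 234i cm-1.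

Frontier orbitals come next. The calculation places the HOMO of partner A at -3.9 eV at B3LYP-D3(BJ)/def2-SVP and the LUMO of partner B at -0.2 eV at B3LYP-D3(BJ)/def2-SVP. The gap from the HOMO of partner B to the LUMO of partner A at B3LYP-D3(BJ)/def2-SVP, 7.5 eV, is larger than the gap from the HOMO of partner A to the LUMO of partner B at B3LYP-D3(BJ)/def2-SVP, 3.7 eV. Bond orders are Wiberg bond orders in the IAO basis and charges are IAO charges, at B3LYP-D3(BJ)/def2-SVP. On charge, partner A has given up 0.16 e of charge at the transition state, and partner B has taken up 0.16 e of charge at the transition state.

What does it cost to bring the partners into their shapes at the saddle point? The electronic distortion energy of partner B at B3LYP-D3(BJ)/def2-SVP in the gas phase, 5.8 kcal/mol, is larger than that of partner A, 4.7 kcal/mol. Against that stands an electronic interaction energy of -18.4 kcal/mol between the two distorted partners at the transition state at B3LYP-D3(BJ)/def2-SVP in the gas phase.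

The geometry of the two forming bonds is the next item. The optimised structure has C8-C7 at 2.50 Å at the transition state. The forecast of 2.35 Å for C8-C7 proved 0.15 Å too short, which counts as a hit. At the other pair of carbons, the same structure has C6-C5 at 2.52 Å. The forecast of 2.20 Å for C6-C5 proved 0.32 Å too short. In the closed ring, the path ends with C8-C7 at 1.56 Å at the product end of the path and C6-C5 at 1.57 Å.

Bond orders describe the same saddle point in electronic terms. The forming bonds stand at a bond order of 0.23 for C8-C7 at the transition state and a bond order of 0.23 for C6-C5. The bonds already present in the partners show a bond order of 1.34 for C8-N3, a bond order of 1.65 for C7-C5 and a bond order of 1.32 for C6-N3. The two forming bonds have made 19% of their change in bond order on average. At the transition state, C8-C7 and C6-C5 are about equally far along. Along the path C6-C5 and C8-C7 change together. The path has a single stage.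

How far along the path does the saddle point stand? The blind forecast that the transition state would be central does not hold: the saddle point is early.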